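The question is which bonds change in the step `C=[CH:7][N:5](C)C/[CH:9]=[N:8]/C>>C=[CH:7][N:8](C)[C@H:9]1C[N:5]1C` and what barrier the calculation assigns to it. On the left side, N5 is a tertiary amine nitrogen with three different groups on it: a methyl group, a vinyl group attached through C7, and a methylene group that links N5 to C9. C7 bears one hydrogen and is double bonded to a terminal methylene carbon, so N5 and the vinyl group form an enamine. C9 also bears one hydrogen and stands in a double bond to N8, and N8 carries a methyl group, so the other end of the molecule is an imine. A single methylene carbon therefore separates the amine nitrogen from the imine carbon. One molecule goes into this step and one comes out, and neither carries a formal charge. Its class: steps of two public data sets, computed anew, in which bonds between the same elements form, break and change their order in the same pattern.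

Two bonds form and one breaks. N5-C9 forms, joining the amine nitrogen to the imine carbon. C7-N8 is the second new bond. N5-C7 breaks, which takes the vinyl group from one nitrogen to the other. C9-N8 drops to a single bond. At the saddle point, the reacting atoms N5, C7, N8 and C9 form a ring of four atoms. No hydrogen changes its atom in the drawn structures.

The product contains a new three-membered ring, an aziridine, made up of N5, C9 and the linking methylene carbon. N5 now bears its methyl group and two ring bonds, C9 bears a hydrogen and N8 outside the ring, and N8 is a tertiary amine nitrogen with methyl, vinyl and the ring carbon C9 on it.

Electronic energies in the gas phase, barriers from the minimum at the reactant end of the path; both levels on geometries from B3LYP-D3(BJ)/def2-SVP. +0.1 kcal/mol: by so much this step's barrier moves from M06-2X/def2-TZVP, 82.7 kcal/mol, to ωB97M-V/def2-TZVP, 82.8 kcal/mol. The 101 steps of its class computed alike show -0.8 kcal/mol in the median for that change, eight of ten between -1.9 kcal/mol and +0.4 kcal/mol: this step lies inside that span. The barrier at M06-2X/def2-TZVP with the class's median added came within 1.2 kcal/mol of the barrier at ωB97M-V/def2-TZVP in eight of ten or more of these steps: allow for as much on a next step of the class. On this step itself 82.7 kcal/mol with the median added gives 81.9 kcal/mol, 0.9 kcal/mol from the 82.8 kcal/mol at ωB97M-V/def2-TZVP: within that allowance; with nothing added the two barriers lie 0.1 kcal/mol apart; this step is one of the 101 steps counted.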